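`[CH:7]#[CH:5].c1cncc([S:2][OH:4])c1>>c1cncc([S@:2]([CH:5]=[CH2:7])=[O:4])c1`

`[CH:7]#[CH:5].Fc1ccccc1[S:2][OH:4]>>Fc1ccccc1[S@:2]([CH:5]=[CH2:7])=[O:4]`

One class holds both reactions shown: taken from left to right as drawn, either one is a syn addition of a sulfenic acid to an alkyne over five centres, giving the vinyl sulfoxide.

The 3-pyridyl member and the 2-fluorophenyl member have the same alkyne on the left-hand side, acetylene, with C5 and C7 joined by a triple bond. Each also has a sulfenic acid there, with S2 carrying O4 and O4 carrying H4. On the right-hand side of each stands one molecule, the vinyl sulfoxide. The bond changes are the same in both members. Two bonds are new on the right-hand side: C5-S2, which ties the vinyl group to sulfur, and C7-H4, which puts the acid's hydrogen on the other alkyne carbon. One bond is gone: O4-H4. C7-C5 is a double bond on the right-hand side, and the sulfur-oxygen bond, drawn single on the left-hand side, is drawn double there.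

The one change between the members is the group on S2: 3-pyridyl in one, 2-fluorophenyl in the other. On both sides of each reaction, this group sits directly on S2, an atom whose bonds change. In the 3-pyridyl group, one ring carbon lies between the ring nitrogen and the carbon bearing S2. In the 2-fluorophenyl group, the fluorine stands on the ring carbon next to the one bearing S2.

A difference of 1.0 kcal/mol or less is too close to call; above that, the lower reaction energy is the more negative or less positive one; both reaction energies are defined alike: the difference between the separate, relaxed molecules of the two sides, with the left-hand side subtracted; structures are not part of the comparison: reactants and products are those of B3LYP-D3(BJ)/def2-SVP, and so are the harmonic frequencies; what is compared throughout is the reaction energy at B3LYP-D3(BJ)/def2-SVP in the gas phase; free energy is meant at 298.15 K, with each molecule as an ideal gas at 1 atm; where two molecules become one, the free motion of two is traded for vibration in one, and the entropy so lost puts the reaction energy in free energy above the electronic one.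

Taken in electronic energy, the reaction energy is -25.9 kcal/mol in the 3-pyridyl member's case and -27.0 kcal/mol in the 2-fluorophenyl member's: the 2-fluorophenyl member is lower in reaction energy by 1.1 kcal/mol.

The reaction energies in free energy are -12.8 kcal/mol (the 3-pyridyl member) and -13.8 kcal/mol (the 2-fluorophenyl member); with a difference of 1.0 kcal/mol no lower member is named.

Subtracting the 3-pyridyl member's reaction energy from the 2-fluorophenyl member's gives the energy of a formal exchange: the 2-fluorophenyl member's reaction forwards, the 3-pyridyl member's backwards.

The step from electronic energy to free energy changes the reaction energy of the 3-pyridyl member by +13.1 kcal/mol and that of the 2-fluorophenyl member by +13.2 kcal/mol; that takes the difference from -1.1 kcal/mol to -1.0 kcal/mol: a change of 0.1 kcal/mol.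

From 200 reactions of this class 279 pairs were formed and counted: 0.4 kcal/mol is the median size of a difference's change, 14.5 kcal/mol that of a reaction energy's shift; in eight pairs out of ten the change is 0.7 kcal/mol or less; a lower member is named in electronic energy in 191 pairs; in free energy that member stays lower in 178, gives way in none, and the call is too close in 13; this pair is one of the pairs counted for the class.

For one more pair from the class, the difference in electronic energy serves as the estimate in free energy, to within 0.7 kcal/mol eight times out of ten; of the 191 ranked pairs the ranking survives in 178; for a single reaction energy the median shift is 14.5 kcal/mol: at least twice a difference's 0.4 kcal/mol; agreement between the two settings is counted; the accuracy of the harmonic treatment is a separate matter.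

In this pair the difference changes by 0.1 kcal/mol, within the rule's 0.7 kcal/mol; the 2-fluorophenyl member lies lower in electronic energy, while in free energy no lower member can be named.

How often such an estimate holds was counted on some computed cases of the class; for further cases it may hold less often.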